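`c12c([c:6]([c:12](-[c:2]3[cH:7]ccc[c:11]3[N+:3]([O-])=[O:8])[s:4]1)[CH:9]=[O:5])cccc2`

The part that moves is the bond C12-C2, which joins a benzothiophene to a benzene ring bearing a nitro group. The molecule is drawn here: `c12c([c:6]([c:12](-[c:2]3[cH:7]ccc[c:11]3[N+:3]([O-])=[O:8])[s:4]1)[CH:9]=[O:5])cccc2`

The motion is a biaryl-type turn through the plane. Next to the axis, S4 is bare, C6 bears an acyl carbon, C7 bears a hydrogen and C11 bears a nitro group. The geometries and energies were obtained with OrbMol v2 (a neural network potential). In the flat form C6 lines up with C7, and S4 with C11.

The forecaster began from the ortho-type contacts around the moving bond, and noted that the thiophene ring splayed its substituents outward and relieved part of the crowding. At the start it pictured the rings well twisted, with the nitro and formyl groups each trying to stay conjugated with their own ring while pushing against the other ring, and with only weak compensation from conjugation across the central bond. In the flat form it saw C9 pressing against the hydrogen on C7 while the large sulfur S4 met the nitro group on C11, and it judged this the easier of the two flat arrangements, as the nitro and formyl groups lay on opposite sides. The nitro group, it reasoned, could rotate almost perpendicular to its ring and present its thin edge to sulfur at little cost, as its conjugation was weak. Sulfur's long bonds held it somewhat back, and a contact between sulfur and oxygen might even be mildly attractive. The formyl group could twist somewhat and bend away from the hydrogen on C7, while the central bond stretched and the rings buckled a little. Adding these penalties and subtracting a little for conjugation gained between the rings, the forecaster settled on a barrier of middling height.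

The potential imitates ωB97M-V with def2-TZVPD. How far do the two rings turn along the way? At the saddle point the twist of one ring against the other comes to 10°; it is about 70° at the start and about 70° at the end. The torsion C6-C12-C2-C11 measures 169° in the transition structure. Which contacts tighten on the way up? Where C6 passes C7, H9···H7 closes to 1.89 Å at the transition state, and at the transition state, where S4 meets C11, S4···N3 is down to 2.85 Å. The angle C6-C12-C2 is 128° at the start, 129° at the saddle and 128° at the end. C9-C6 turns as well on the way, and the group joined through C11-N3 turns as well. What does the turn cost? The scale is gas-phase electronic energy, from the starting form. The computation returns a barrier of 14.3 kcal/mol. The barrier is that of one starting conformer. The end lies at 0.1 kcal/mol against the start, which counts as level.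

Two verdicts remain. The guess for the barrier, 10.0 kcal/mol, lay 4.3 kcal/mol too low, and for the twist at the start the guess was 58°, about 12° too narrow. The passage with C6 facing C11 was not computed.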